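`C[N@+:6](c1ccc([N+](=O)[O-])cc1)([CH2:1][C:9]#[CH:3])[O-:7]`

Let us begin with what stays the same on the board. In both reactions N6 carries a methyl group, an aryl ring, the oxygen O7 and a three-carbon chain, C1, C9, C3, that ends in a terminal alkyne. N6 bears a formal positive charge and O7 a formal negative one. Here is the 4-nitrophenyl member, `C[N@+:6](c1ccc([N+](=O)[O-])cc1)([CH2:1][C:9]#[CH:3])[O-:7]>>C[N:6](c1ccc([N+](=O)[O-])cc1)[O:7][CH:3]=[C:9]=[CH2:1]`, and here is the phenyl member, `C[N@@+:6](c1ccccc1)([CH2:1][C:9]#[CH:3])[O-:7]>>C[N:6](c1ccccc1)[O:7][CH:3]=[C:9]=[CH2:1]`. In each of them C3-O7 forms and C1-N6 breaks, and the chain ends up as an allene on oxygen.

One thing differs: the ring on N6. That ring is attached directly to an atom that loses a bond in this step. In the 4-nitrophenyl member, the nitro group stands on the ring carbon opposite the one bonded to N6. What does this change do to the barrier? And what do we find at each transition state?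

We need a convention for the energies. Unless the sentence names something else, read every energy as electronic energy at ωB97M-V/def2-TZVP on geometries from B3LYP-D3(BJ)/def2-SVP in the gas phase and every barrier as measured from the reactant at its lowest located minimum. In the calculation, from the phenyl member to the 4-nitrophenyl member the barrier in electronic energy above the reactant at its lowest located minimum at ωB97M-V/def2-TZVP//B3LYP-D3(BJ)/def2-SVP in the gas phase goes down by 1.1 kcal/mol, from 22.6 kcal/mol to 21.5 kcal/mol.

Now the transition states. The group stands on N6. The bond to ask about now is C1-N6. The phenyl member has a C1-N6 distance of 2.07 Å at the transition state of the phenyl member, and the 4-nitrophenyl member has a C1-N6 distance of 2.04 Å at the transition state of the 4-nitrophenyl member. Then we turn to the new bond at the other end of the chain. C3-O7 at the transition state of the 4-nitrophenyl member, 2.73 Å, is longer than that bond at the transition state of the phenyl member, 2.59 Å.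

We also want to compare progress, and for that we fix our terms. By bond order is meant the Wiberg bond order in the IAO basis, at B3LYP-D3(BJ)/def2-SVP. Which of the two bonds has come further in each member? At the transition state of the phenyl member, C3-O7 is less advanced than C1-N6, and at the transition state of the 4-nitrophenyl member, C3-O7 is less advanced than C1-N6. Setting the two members side by side, the two members are about the same in the share of its change in bond order that C3-O7 has made and the share of its change in bond order that C1-N6 has made, all at the transition state. Where on the path do these saddle points stand? The transition state is early in both members.

And where does the step end? For the allene products, the calculation has it that the reaction energy in electronic energy between the reactant and the product, each at its lowest located minimum at ωB97M-V/def2-TZVP//B3LYP-D3(BJ)/def2-SVP in the gas phase for the 4-nitrophenyl member, -20.1 kcal/mol, is lower than that for the phenyl member, -18.3 kcal/mol.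

Does the C3-O7 distance at the transition state go along with the barrier here?

In this pair the lower barrier in electronic energy above the reactant at its lowest located minimum at ωB97M-V/def2-TZVP//B3LYP-D3(BJ)/def2-SVP in the gas phase goes with the longer C3-O7 distance at the transition state.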